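A first glance at the structures takes in a six-membered ring and a carbon-carbon triple bond: `O=c1o[cH:3][c:6](-c2ccccc2)[cH:4][cH:8]1.CS[C:9]#[CH:7]>>CS[C:9]1=[CH:7][C@@H:8]2C(=O)O[C@H:3]1[C:6](c1ccccc1)=[CH:4]2`. As drawn, from left to right, this step is a Diels-Alder reaction of a 2-pyrone with an alkyne. Partner A is `O=c1[cH:8][cH:4][c:6](-c2ccccc2)[cH:3]o1`, which bears C3, C4, C6 and C8, and partner B is `[CH:7]#[C:9]SC`, which bears C7 and C9.

Start by reading the drawing. C3 sits next to the ring oxygen, and C8 sits next to the ring carbonyl group. C9 bears the methylthio group, C7 bears a hydrogen, and the phenyl group stands on C6. Two new bonds must form, C8-C7 and C3-C9, and the product is a bridged ring system.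

The forecaster reasoned that the ring carbonyl group would pull density out of partner A, and that the sulfur would push density onto partner B. It reasoned that C7 would then be the nucleophilic end of the triple bond. The forecaster expected C7 to reach toward C8 first and to engage most deeply. The forecaster thought that C9 would lag, because the neighbouring sulfur would stabilize any positive character there. It concluded that C8-C7 would be clearly shorter than C3-C9 at the transition state.

The forecaster also argued that an alkyne would be a stiff, poorly polarizable partner, and that partner A would have to give up part of its delocalization. It judged that both costs would weigh on the barrier. The forecaster pictured one bond fairly advanced and the other still long, and it judged the transition state to be central.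

Now the calculation. Where does the path end, and how high is the climb? Energies are given in free energy (harmonic, 1 atm) at ωB97M-V/def2-TZVP//B3LYP-D3(BJ)/def2-SVP in the gas phase, unless something else is named, and a barrier is counted from the complex of the two partners. The overall step comes to a -29.5 kcal/mol reaction energy in free energy (harmonic, 1 atm) between the minima at the two ends of the path at ωB97M-V/def2-TZVP//B3LYP-D3(BJ)/def2-SVP in the gas phase. The calculation gives a barrier in free energy (harmonic, 1 atm) above the complex of the two partners at ωB97M-V/def2-TZVP//B3LYP-D3(BJ)/def2-SVP in the gas phase that comes to 28.8 kcal/mol. The blind forecast of 27.0 kcal/mol for the barrier in free energy (harmonic, 1 atm) above the complex of the two partners at ωB97M-V/def2-TZVP//B3LYP-D3(BJ)/def2-SVP in the gas phase came out 1.8 kcal/mol too low, which counts as a hit.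

Next comes the structure at the top of that climb. The saddle point has a single imaginary frequency of 478i cm-1. On the carbonyl side of the ring, the optimised structure has C8-C7 at 2.24 Å at the transition state. The forecast of 2.12 Å for C8-C7 came out 0.12 Å too short, which counts as a hit. On the ring oxygen side, the computed geometry has C3-C9 at 2.25 Å. The forecast of 2.55 Å for C3-C9 came out 0.30 Å too long. Set side by side, C8-C7 at the transition state, 2.24 Å, and C3-C9, 2.25 Å, are about the same. The forecast that C8-C7 would be clearly shorter than C3-C9 does not hold. In the motion across the saddle point, C8-C7 makes up 45% of the stretching of the two forming bonds in the imaginary mode, and C3-C9 makes up 55% of the stretching of the two forming bonds in the imaginary mode.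

How far have the bonds come at this point? By bond order is meant the Wiberg bond order in the IAO basis, by charge the IAO charge, at B3LYP-D3(BJ)/def2-SVP. The two new bonds show a C8-C7 bond order of 0.32 at the transition state and a C3-C9 bond order of 0.31. Within the ring of partner A stand a C4-C6 bond order of 1.39, a C8-C4 bond order of 1.42 and a C6-C3 bond order of 1.34. The old triple bond of partner B shows a C7-C9 bond order of 2.38. Between the two molecules, partner A has given up 0.04 e of charge at the transition state, and partner B has taken up 0.04 e of charge at the transition state. Over the whole path, along the path the bonds change in one stage, and along the path C3-C9 and C8-C7 change together. For the two new bonds, at the transition state, C8-C7 and C3-C9 are about equally far along, with a synchronicity of 1.00 at the transition state. On average the two forming bonds stand at 32% of their change in bond order at the transition state. On the position of the transition state, the blind forecast that the transition state would be central does not hold: the saddle point is early.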